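On seeing `CC(C)(C=O)CN`, the forecaster thought of a fragmentation in which four atoms act at once. The reaction is `C[C:6](C)([CH:9]=O)[CH2:5][NH2:7]>>C[C:6](C)=[CH2:5].O=[CH:9][NH2:7]`. As drawn, N7 sits on the methylene carbon C5, C5 is joined to the quaternary carbon C6, and C6 carries two methyl groups and the aldehyde carbon C9. The products are `[CH2:5]=[C:6](C)C` and `[NH2:7][CH:9]=O`. To get there, N7-C9 forms, C6-C9 breaks, C5-N7 breaks, and C6-C5 rises to a double bond.

How would the nitrogen find its new partner? The forecaster pictured the lone pair on the nitrogen adding to the carbonyl carbon while the sigma bonds are exchanged. It reasoned that nothing apart from this lone pair could make the new bond possible.

How high should the barrier be? The forecaster judged a small ring of reacting atoms to be an unfavourable arrangement, and it thought the carbon-carbon bond to be broken strong and unpolarised. The forecaster argued that the two methyl groups would help somewhat by stabilising the developing alkene. It also reasoned that the carbonyl oxygen could take up negative charge as the nitrogen adds. Even so, the forecaster expected the height typical of four-centre sigma exchanges without a medium around them.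

What should the transition state look like? The forecaster expected the bond from the nitrogen to the methylene carbon to be partly broken and stretched accordingly. The new bond from the nitrogen to the carbonyl carbon was expected to be partly made, still clearly beyond a normal single bond. The forecaster concluded that a saddle point with all changing bonds about midway should lie near the middle of the path.

Now the geometry of the saddle point. In the optimised structure the reacting atoms C5, C6, C9 and N7 form a ring of four atoms. The new bond comes out as N7-C9 at 1.54 Å at the transition state, to be set beside N7-C9 at 1.36 Å at the product end of the path. On this distance, the blind forecast of 1.75 Å for N7-C9 at the transition state was 0.21 Å too long.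

The next question concerns the bond that the nitrogen gives up. It starts as C5-N7 at 1.46 Å at the reactant end of the path, and the saddle point has C5-N7 at 1.97 Å at the transition state. The forecast of 2.05 Å for C5-N7 was 0.08 Å too long, which counts as a hit.

The third bond of the exchange is the one between the quaternary carbon and the aldehyde carbon. The calculation finds C6-C9 at 1.53 Å at the reactant end of the path and C6-C9 at 1.91 Å at the transition state.

How tall is the climb? A convention comes in here: unless something else is named, an energy here is an electronic energy at ωB97M-V/def2-TZVP on geometries from B3LYP-D3(BJ)/def2-SVP in the gas phase, and a barrier is counted from the minimum at the reactant end of the path. For this fragmentation the computed value is a 62.6 kcal/mol barrier in electronic energy above the minimum at the reactant end of the path at ωB97M-V/def2-TZVP//B3LYP-D3(BJ)/def2-SVP in the gas phase. As to the height, the blind forecast of 58.0 kcal/mol for the barrier in electronic energy above the minimum at the reactant end of the path at ωB97M-V/def2-TZVP//B3LYP-D3(BJ)/def2-SVP in the gas phase was 4.6 kcal/mol too low. The two ends of the path are separated by a -0.3 kcal/mol reaction energy in electronic energy between the minima at the two ends of the path at ωB97M-V/def2-TZVP//B3LYP-D3(BJ)/def2-SVP in the gas phase.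

How far have the bonds come at the top? A word on the measures: the bond orders are of Wiberg's kind, in the IAO basis and the charges are IAO charges, at B3LYP-D3(BJ)/def2-SVP. For the new bond, N7-C9 has covered 66% of the way to its product bond order at the transition state. For the two bonds that are given up, C6-C9 has covered 49% of the way to its product bond order, and C5-N7 has covered 55% of the way to its product bond order. The bond that becomes the alkene shows a bond order of 1.26 for C6-C5. Over the whole exchange, the three forming and breaking bonds have made 57% of their change in bond order on average. Where the saddle point lies along the path is the remaining question: the blind forecast that the transition state would be central holds: this is a central transition state.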